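A: In `c1(Sc2ccccc2)c(cc[n:7]c1)NS(C(F)(F)F)(=O)=O.CNC(=O)[CH2:5][Cl:9]>>CNC([CH2:5][n+:7]1ccc(NS(=O)(=O)C(F)(F)F)c(Sc2ccccc2)c1)=O.[Cl-:9]`, how much bond does C5 hold to N7 and how much to Cl9 at the saddle point?

B: Name the step for me.

A: The drawing shows a halide displacement at carbon by the ring nitrogen of a pyridine-type ring.

B: Which bonds change?

A: Two. N7-C5 forms and C5-Cl9 breaks. In the product, N7 carries a formal positive charge and Cl9 is chloride.

B: What stands around the reacting atoms?

A: The substrate has a six-membered ring with one nitrogen in it. Both ring carbons beside N7 carry hydrogen. The carbon opposite N7 bears the sulfonamide nitrogen with its trifluoromethyl group, and the carbon next to that one bears the phenylthio group. C5 is a methylene carbon between Cl9 and the carbonyl carbon of the amide.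

B: How straight is the line through the three reacting atoms?

A: The optimised structure has N7-C5-Cl9 at 172° in the transition structure.

B: And the two bonds there?

A: The saddle point shows lengths of 1.93 Å for N7-C5 and 2.36 Å for C5-Cl9 in the transition structure. Beside these stand C5-Cl9 at 1.79 Å at the start of the path and N7-C5 at 1.47 Å in the path's last minimum.

B: That gives distances. What about my colleague's opening question, the amount of bond at C5?

A: One convention: GFN2-xTB provided charges and Wiberg bond orders. The transition state has a bond order of 0.39 for N7-C5 in the transition structure and a bond order of 0.48 for C5-Cl9.

B: Which molecule gives electrons?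

A: The substrate has given up charge at the transition state, and the chloroacetamide has taken up charge at the transition state.

B: What is the barrier?

A: Counting starts at the complex of the two partners, in gas-phase electronic energy, if nothing else is said. The neural network potential OrbMol v2 gave the energies and coordinates. For this step the calculation returns a barrier of 36.0 kcal/mol. The barrier belongs to one starting conformer. The potential was fitted to ωB97M-V in def2-TZVPD.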